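Which bonds have to be made and broken in `CC(C)O/[CH:1]=[CH:8]/[CH2:4][O:9][CH:2]=[CH2:7]>>CC(C)O[C@H:1]([CH2:7][CH:2]=[O:9])[CH:8]=[CH2:4]`? C7-C1 has to form and O9-C4 has to break: one new carbon-carbon bond, and one carbon-oxygen bond lost.

The step drawn here, read from left to right, is a Claisen-type [3,3]-sigmatropic rearrangement of an allyl vinyl or allyl aryl ether, sulfide or amine.

What does the reactant carry at these atoms? In `[CH2:7]=[CH:2][O:9][CH2:4]/[CH:8]=[CH:1]/OC(C)C` the ether oxygen O9 links two carbon fragments. On one side stands C2, which bears one hydrogen and is double-bonded to the terminal methylene carbon C7. On the other side stands the methylene carbon C4, attached to C8, which bears one hydrogen and is double-bonded to C1. C1 carries one hydrogen and the isopropoxy group. The C8-C1 double bond is drawn trans, with the isopropoxy group and C4 on opposite sides.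

What becomes of the remaining bonds between reacting atoms? Four of them change order. C2-O9 rises to a double bond, and C4-C8 rises to a double bond. C7-C2 drops to a single bond, and C8-C1 drops to a single bond.

What shape do the reacting atoms take at the saddle point? There they form a ring of six atoms, running C1, C8, C4, O9, C2, C7, and the shape of that ring is a boat.

What is new in the product? In `[CH2:4]=[CH:8][C@@H:1]([CH2:7][CH:2]=[O:9])OC(C)C` C2 is an aldehyde carbon with O9 as its carbonyl oxygen, and C4 is a terminal methylene carbon on a vinyl group. C1 is now a stereocentre, drawn as one configuration, and bears hydrogen, the isopropoxy group, that vinyl group and the new bond to C7.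

Electronic energies in the gas phase, barriers from the reactant at its lowest located minimum; both levels on geometries from B3LYP-D3(BJ)/def2-SVP. Between B3LYP-D3(BJ)/def2-SVP and B3LYP-D3(BJ)/def2-TZVP this step's barrier moves by -1.5 kcal/mol: from 29.6 kcal/mol to 28.1 kcal/mol. For that change the class's median is -1.3 kcal/mol over 2,091 steps computed alike; eight of ten lie between -2.2 kcal/mol and -0.1 kcal/mol; this step lies inside that span. What to allow for on a next step of this class computed alike: 1.2 kcal/mol around the barrier at B3LYP-D3(BJ)/def2-SVP with the class's median added, as in eight of ten or more of these steps. On this step itself 29.6 kcal/mol with the median added gives 28.3 kcal/mol, 0.2 kcal/mol from the 28.1 kcal/mol at B3LYP-D3(BJ)/def2-TZVP: within that allowance.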